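`c1ccc([C:2]#[N+:4][CH2-:9])cc1.FC[C:3]#[CH:5]>>FC[C:3]1=[CH:5][C:2](c2ccccc2)=[N:4][CH2:9]1`

`[CH:2]#[N+:4][CH2-:9].FC[C:3]#[CH:5]>>FC[C:3]1=[CH:5][CH:2]=[N:4][CH2:9]1`

The two reactions shown share their class: either one, taken from left to right as drawn, is a 1,3-dipolar cycloaddition of a nitrile ylide to an alkyne.

One group separates the two reactions: C2 carries a phenyl ring in the phenyl member and a hydrogen atom in the hydrogen member. In each member the left-hand side holds two molecules. One is the ylide, in which C2 is triple-bonded to N4, N4 bears a positive formal charge and the methylene end C9 a negative one. The other is the same in both members: a terminal alkyne with a triple bond between C3 and C5, a hydrogen atom on C5 and a fluoromethyl group on C3. The right-hand side holds one uncharged molecule with a five-membered ring. Around that ring the atoms stand in the order C2, C5, C3, C9, N4. Two bonds are new on the right-hand side, C2-C5 and C9-C3. No link between two atoms is gone: C5-C3, triple on the left, stands double on the right, as does the carbon-nitrogen bond at C2, and both formal charges are absent. The changed group stands directly on C2, an atom with a new bond: on the left-hand side C2 is the triple-bonded carbon of the ylide, on the right-hand side the ring carbon double-bonded to N4 and joined to C5.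

The four numbers rest on the structures optimised in the gas phase; a reaction energy is, for both members, the difference between the separate, relaxed molecules of the two sides, left-hand side subtracted from right-hand side; reaction energies are ranked with their signs, the more negative being the lower, and not ranked at 1.0 kcal/mol or less apart; the reaction energies compared are electronic ones, from the single level B3LYP-D3(BJ)/def2-SVP. In the gas phase, -96.1 kcal/mol is computed as the reaction energy of the phenyl member, -95.0 kcal/mol as that of the hydrogen member, so that the phenyl member lies 1.1 kcal/mol lower. Taken in a conductor-like polarizable continuum model of acetonitrile, the reaction energy is -95.5 kcal/mol in the phenyl member's case and -93.8 kcal/mol in the hydrogen member's; the two differ by 1.7 kcal/mol, with the phenyl member the lower. Subtracting the phenyl member's reaction energy from the hydrogen member's gives the energy of a formal exchange: the hydrogen member's reaction forwards, the phenyl member's backwards. Between the gas phase and the conductor-like model of acetonitrile the shifts in reaction energy are +0.6 kcal/mol for the phenyl member, +1.2 kcal/mol for the hydrogen member: the difference goes from +1.1 kcal/mol to +1.7 kcal/mol, a change of 0.6 kcal/mol. Within the class (175 counted pairs from 187 reactions), by size, reaction energies shift by 1.0 kcal/mol in the median and differences change by 0.3 kcal/mol; eight in ten differences change by no more than 0.6 kcal/mol; for the 99 pairs that can be ranked in the gas phase, the ranking in the conductor-like model of acetonitrile is the same in 87, reversed in none and too close to call in 12; that count includes this pair. For a pair of the class that was not counted, estimate the difference in the conductor-like model of acetonitrile by the one in the gas phase; eight times out of ten the two lie within 0.6 kcal/mol; the lower member stays the lower in 87 of 99 pairs that can be ranked; for a single reaction energy the median shift is 1.0 kcal/mol, two times the difference's 0.3 kcal/mol or more; what is measured is the change of medium, not the error of the continuum model. The rule, applied to this pair, misses by 0.6 kcal/mol, within the 0.6 kcal/mol allowed; and the phenyl member keeps the lower reaction energy from the gas phase to the conductor-like model of acetonitrile.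

How often such an estimate holds was counted on some computed cases of the class; for further cases it may hold less often.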